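The forecaster in this case could see the structures, the bonds that change, the level and the medium; it could see no number of the calculation. The step as drawn is `[H]/[N:2]=[CH:7]/C(N)=O.[CH3:8][CH2:3][CH3:1]>>[CH2:8]=[CH2:3].NC(=O)[CH:7]([NH2:2])[CH3:1]`. Here partner A is `[CH3:8][CH2:3][CH3:1]`, which bears C1, C3, H8 and C8, and partner B is `[H]/[N:2]=[CH:7]/C(N)=O`, which bears N2 and C7. In partner A the methyl carbon C1 is bonded to C3, and C3 is bonded to C8, which carries H8. In partner B, C7 is doubly bonded to N2 and carries the amide group. C3-C1 and C8-H8 break, while C1-C7 and H8-N2 form. C3-C8 rises to a double bond and C7-N2 drops to a single bond. At the transition state the reacting atoms form a ring of six atoms.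

From these structures the forecaster reasoned that a strong carbon-carbon bond and an unactivated carbon-hydrogen bond would have to break in the same transition state. It thought that no neighbouring group would weaken either bond. The amide group was thought to activate the imine only mildly. The forecaster argued that the methyl group would have to invert and bridge two carbons, but was mistaken about the need to invert, since such a transfer is thermally allowed with retention. It concluded that this reaction would cost more than an ene reaction moving a hydrogen. C3-C1 should be stretched strongly at the transition state, since the methyl group would have to sit between C3 and C7. C8-H8 should lengthen only moderately, since the forecaster expected hydrogen transfer to nitrogen to be the easier part. The forecaster reasoned that the new bonds would roughly repay the broken ones. With both bond changes partly advanced, the transition state should sit roughly midway.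

In the calculation the saddle point has a single imaginary frequency of 993i cm-1, and the path runs in one stage. The frontier orbitals of the separated partners stand apart: the gap from the HOMO of partner B to the LUMO of partner A at B3LYP-D3(BJ)/def2-SVP, 8.5 eV, is larger than the gap from the HOMO of partner A to the LUMO of partner B at B3LYP-D3(BJ)/def2-SVP, 7.2 eV. What does the climb to this saddle point cost? Energies are given in electronic energy at ωB97M-V/def2-TZVP//B3LYP-D3(BJ)/def2-SVP in the gas phase, unless something else is named, and a barrier is counted from the separated molecules. For the cost of deforming and joining the partners, the 103.3 kcal/mol of electronic energy to distort partner A, the 7.6 kcal/mol of electronic energy to distort partner B and the electronic interaction energy of -23.4 kcal/mol between them add up to the barrier of 87.5 kcal/mol in electronic energy above the separated molecules at B3LYP-D3(BJ)/def2-SVP in the gas phase. For the height itself, on the geometries optimised at B3LYP-D3(BJ)/def2-SVP, the saddle point's and those of the minima on both sides, the barrier in electronic energy above the separated molecules in the gas phase comes to 87.5 kcal/mol at B3LYP-D3(BJ)/def2-SVP, 95.9 kcal/mol at M06-2X/def2-TZVP and 98.7 kcal/mol at ωB97M-V/def2-TZVP. The blind forecast of 70.0 kcal/mol for the barrier in electronic energy above the separated molecules at ωB97M-V/def2-TZVP//B3LYP-D3(BJ)/def2-SVP in the gas phase lies 28.7 kcal/mol under the calculated value.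

The geometry of the saddle point comes next, beginning with the bond to the migrating methyl group. The path starts with a C3-C1 distance of 1.53 Å at the reactant end of the path and arrives at a C3-C1 distance of 2.21 Å at the transition state. The forecast of 2.25 Å for C3-C1 is 0.04 Å longer than the calculated value and counts as a hit. The carbon-hydrogen bond on the other side of the ring goes from a C8-H8 distance of 1.10 Å at the reactant end of the path to a C8-H8 distance of 1.48 Å at the transition state. The forecast of 1.35 Å for C8-H8 is 0.13 Å shorter than the calculated value.

The remaining question is where the saddle point lies along the path. Bond orders are Wiberg bond orders in the IAO basis and charges are IAO charges, at B3LYP-D3(BJ)/def2-SVP. Of the forming bonds, C1-C7 has covered 35% of the way to its product bond order at the transition state, and H8-N2 has covered 64% of the way to its product bond order. On the breaking side, C3-C1 has covered 52% of the way to its product bond order, and C8-H8 has covered 68% of the way to its product bond order. Across the ring, the four forming and breaking bonds have made 55% of their change in bond order on average. The blind forecast that the transition state would be central holds: the saddle point is central.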